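What could the forecaster see, and what was hidden? It saw the drawn structures, the list of bonds that change and the method that was to be applied. It saw no energy, no distance and no bond order. The two molecules need names at the outset: partner A is `[CH2-:8]/[N+:4](C)=[CH:3]/C#N`, which bears C3, N4 and C8, and partner B is `[CH2:6]=[CH:1]C1CC1`, which bears C1 and C6. In partner A the nitrogen N4 bears a formal positive charge and a methyl group, the methylene carbon C8 a formal negative charge, and C3 carries the cyano group. In partner B the carbon C1 carries the cyclopropyl ring and C6 is the open methylene end. In the product C3-C6 is a new bond and C8-C1 is a new bond, so a five-membered ring with one nitrogen closes.

How did the reasoning go from there? The forecaster reasoned that C8, bearing only hydrogens, should be the nucleophilic end of its molecule. It thought that the cyano group would take charge from C3 and would steady the whole molecule. The forecaster judged C6 to be open to approach, and it judged C1 to be encumbered by a cyclopropyl group that should also donate mildly. It therefore expected C3-C6 to be the shorter contact at the saddle point, and it expected C8-C1 to stay long. The forecaster argued that a steadied partner and an alkene lacking activation should give a barrier that is neither small nor large. It pictured bond making as standing midway, so the saddle point should sit in the middle of the path.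

What has to be known before anything else? Whether the saddle point is a proper one: the optimised endo structure has a single imaginary frequency of 359i cm-1, and the path runs in one stage.

How long is each contact there? Starting at C3, the optimised geometry has a C3-C6 distance of 2.44 Å at the transition state. The forecast of 2.18 Å for C3-C6 is 0.26 Å shorter than the calculated value. The bond at the cyclopropyl-bearing carbon comes next, and the same geometry shows a C8-C1 distance of 2.32 Å. On this distance, the forecast of 2.55 Å for C8-C1 is 0.23 Å longer than the calculated value. The guess that C3-C6 would be the shorter contact does not hold: C8-C1 is the shorter one.

A distance alone does not tell how much bonding is present, and a convention is needed for that: bond orders are Wiberg bond orders in the IAO basis and charges are IAO charges, at B3LYP-D3(BJ)/def2-SVP. By that count C3-C6 has covered 27% of the way to its product bond order at the transition state, and C8-C1 has covered 30% of the way to its product bond order. The spread between all changing bonds is condensed in a synchronicity of 0.93 at the transition state. Where does this place the saddle point on the path? The blind forecast that the transition state would be central does not hold: the transition state is early.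

Does charge pass between the molecules on the way? In the calculation partner A has given up 0.06 e of charge at the transition state.

What remains is the height of the climb, and a height needs a stated zero and method: barriers are counted from the complex of the two partners; unless something else is named they are given in electronic energy with zero-point energy, in the gas phase, at ωB97M-V/def2-TZVP//B3LYP-D3(BJ)/def2-SVP. What does bending the two molecules cost, and what does their contact return? The decomposition says that the 9.3 kcal/mol of electronic energy to distort partner A, the 6.2 kcal/mol of electronic energy to distort partner B and the electronic interaction energy of -14.8 kcal/mol between them add up to the barrier of 0.7 kcal/mol in electronic energy above the separated molecules at B3LYP-D3(BJ)/def2-SVP in the gas phase. The end of the path also has to be known, and the calculation finds a -50.3 kcal/mol reaction energy in electronic energy with zero-point energy between the minima at the two ends of the path at ωB97M-V/def2-TZVP//B3LYP-D3(BJ)/def2-SVP in the gas phase. The climb itself comes out as a barrier of 9.3 kcal/mol in electronic energy with zero-point energy above the complex of the two partners at ωB97M-V/def2-TZVP//B3LYP-D3(BJ)/def2-SVP in the gas phase. As to that height, the blind forecast of 17.0 kcal/mol for the barrier in electronic energy with zero-point energy above the complex of the two partners at ωB97M-V/def2-TZVP//B3LYP-D3(BJ)/def2-SVP in the gas phase lies 7.7 kcal/mol over the calculated value.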